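Bonds to make and break, reading `C[C:3](=O)[O:4]/[CH:5]=[CH:2]\[C:9](c1cccc([N+](=O)[O-])c1)=[O:1]>>C[C:3](=O)[O:1]/[C:9](c1cccc([N+](=O)[O-])c1)=[CH:2]\[CH:5]=[O:4]` from left to right: O1-C3 has to form and O4-C3 has to break. As drawn, from left to right, this step is a 1,5-shift of an acyl group between the two oxygens of an enol ester of a 1,3-dicarbonyl compound.

Note to self on the reactant. C3 is the acetyl carbon, with its methyl group and its own carbonyl oxygen, and neither of those two is on the list of changing bonds. C3 is held by O4, the ester oxygen. O4 is bonded to C5, a vinyl carbon with one hydrogen. C5 is double-bonded to C2, which also carries one hydrogen, and as drawn O4 and C9 are cis across that double bond. C9 is a ketone carbon: O1 is its carbonyl oxygen, and it also bears a benzene ring with a nitro group in the meta position. The two oxygens are therefore the ends of the chain O4, C5, C2, C9, O1, and C3 is the atom that changes partner.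

Four bonds of that chain change order in the same step. C9-C2 rises to a double bond, and C5-O4 rises to a double bond. O1-C9 drops to a single bond, and C2-C5 drops to a single bond.

New in the product: the acetyl group on O1, an aldehyde at C5 with O4 as its carbonyl oxygen, and a carbon-carbon double bond at C9, which keeps the nitrophenyl ring. No hydrogen changes place, and the methyl group, the benzene ring and the nitro group are drawn the same on both sides.

Counted from the reactant at its lowest located minimum: electronic energies, gas phase, geometries from B3LYP-D3(BJ)/def2-SVP throughout. Between M06-2X/def2-TZVP and ωB97M-V/def2-TZVP this step's barrier moves by -2.1 kcal/mol: from 18.8 kcal/mol to 16.7 kcal/mol. Among the 160 steps of its class computed alike the median move is -2.1 kcal/mol; between -2.6 kcal/mol and -1.7 kcal/mol lie eight of ten: this step lies inside that span. In eight of ten or more of these steps the class's median, added to the barrier at M06-2X/def2-TZVP, gave the barrier at ωB97M-V/def2-TZVP to within 0.5 kcal/mol: on a next step of the class computed alike allow for that much. On this step itself 18.8 kcal/mol with the median added gives 16.7 kcal/mol, 0.0 kcal/mol from the 16.7 kcal/mol at ωB97M-V/def2-TZVP: within that allowance.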